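Before any number, what can be read off the drawing? The reaction is `Cl/[CH:1]=[CH:3]/[CH:7]=[CH2:9].FC(F)[CH:2]=[O:5]>>FC(F)[C@H:2]1[C@@H:1](Cl)[CH:3]=[CH:7][CH2:9][O:5]1`. The diene `[CH2:9]=[CH:7]/[CH:3]=[CH:1]/Cl` carries its chlorine on C1, and it is common to both members. C1-C2 and C9-O5 are the new bonds, and they close a ring of six atoms, as the product `FC(F)[C@@H:2]1[O:5][CH2:9][CH:7]=[CH:3][C@@H:1]1Cl` shows. The one change sits directly on C2, an atom that gains a bond: the aldehyde `O=CC(F)F` carries a difluoromethyl group there, and the aldehyde `O=Cc1ccccc1Cl` carries a 2-chlorophenyl group.

What should that change do to the step? The forecaster reasoned that the aldehyde would need activating and that pulling electron density out of C2 would make the carbonyl more willing to accept the diene. The difluoromethyl group was thought to sharpen the electrophilic character of C2 through induction alone. It reasoned that the ring of the 2-chlorophenyl group would conjugate with the carbonyl and would lessen the activation felt at C2. It argued that this ring and its ortho chlorine would add a penalty near the diene that the compact group should escape. The forecaster expected the difluoromethyl member to have the lower barrier and guessed a size for the gap.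

Unless something else is named, an energy here is an electronic energy at ωB97M-V/def2-TZVP on geometries from B3LYP-D3(BJ)/def2-SVP in the gas phase and a barrier is counted from the separated molecules. The blind forecast that the difluoromethyl member would have the lower barrier holds: the barrier in electronic energy above the separated molecules at ωB97M-V/def2-TZVP//B3LYP-D3(BJ)/def2-SVP in the gas phase for the difluoromethyl member, 22.9 kcal/mol, is lower than that for the 2-chlorophenyl member, 25.8 kcal/mol. Now the size of the gap. The blind forecast of 4.0 kcal/mol for the gap by which the difluoromethyl member would lie below the other, both barriers taken in electronic energy above the separated molecules at ωB97M-V/def2-TZVP//B3LYP-D3(BJ)/def2-SVP in the gas phase, came out 1.1 kcal/mol too large, which counts as a hit.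

What has to be known first is the difference itself, taken from one member to the other. The barrier in electronic energy above the separated molecules at ωB97M-V/def2-TZVP//B3LYP-D3(BJ)/def2-SVP in the gas phase of the difluoromethyl member lies 2.9 kcal/mol below that of the 2-chlorophenyl member. How far does this hang on the method? The barrier in electronic energy above the separated molecules at B3LYP-D3(BJ)/def2-SVP in the gas phase for the 2-chlorophenyl member, 19.6 kcal/mol, is higher than that for the difluoromethyl member, 15.9 kcal/mol.

Next, what do the two transition states look like? The bond orders are of Wiberg's kind, in the IAO basis and the charges are IAO charges, at B3LYP-D3(BJ)/def2-SVP. Where on the path does each one sit? The transition state is central in both members. And the progress of the forming bonds, along with the changed carbon itself? The two members are about the same in the mean share of their change in bond order that the two forming bonds have made, the charge on C2 and the synchronicity, all at the transition state.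

Where does the step end? The reaction energy in electronic energy between the separate, relaxed molecules of the two sides at ωB97M-V/def2-TZVP//B3LYP-D3(BJ)/def2-SVP in the gas phase for the 2-chlorophenyl member, -26.5 kcal/mol, is higher than that for the difluoromethyl member, -29.4 kcal/mol.

That leaves the other atoms of the forming bonds. C2 is joined to C1 in the first of them, so C1 is the next atom to ask about. The charge on C1 at the transition state of the 2-chlorophenyl member, -0.18 e, is more negative than that at the transition state of the difluoromethyl member, -0.15 e. The second forming bond has two ends to check. At the carbon end, the charge on C9 at the transition state of the 2-chlorophenyl member, -0.10 e, is more positive than that at the transition state of the difluoromethyl member, -0.13 e. At the oxygen end, the charge on O5 at the transition state of the 2-chlorophenyl member, -0.40 e, is more positive than that at the transition state of the difluoromethyl member, -0.44 e.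

Does the charge on O5 at the transition state go along with the barrier here?

In this pair the lower barrier in electronic energy above the separated molecules at ωB97M-V/def2-TZVP//B3LYP-D3(BJ)/def2-SVP in the gas phase goes with the more negative charge on O5 at the transition state.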